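Notes for later, this step as drawn: `[F:3][C:8][F:4].CC(C)(c1ccc(C#N)cc1)[C:5]#[CH:9]>>CC(C)(c1ccc(C#N)cc1)[C:5]1=[CH:9][C@@:8]1([F:3])[F:4]`. As drawn, from left to right, this step is an addition of a singlet carbene to an alkyne (a cyclopropene forms).

Bonds to make: C8-C9 and C8-C5, the two that form, both at the same carbon, C8. The drawing has no bond that breaks. C9-C5 is a triple bond on the reactant side and a double bond on the product side.

Reactant side, two molecules. One is difluorocarbene, `[F:3][C:8][F:4]`. Its carbon, C8, has two bonds, to F3 and to F4, and the drawing puts no formal charge on it. The other is a terminal alkyne, `[CH:9]#[C:5]C(C)(C)c1ccc(C#N)cc1`. C9 is the end carbon of the triple bond and carries one hydrogen. C5 is the inner alkyne carbon, and its remaining bond goes to a carbon with two methyl groups and a benzene ring. That benzene ring has a cyano group para to the point of attachment.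

Product side, one molecule, `CC(C)([C:5]1=[CH:9][C:8]1([F:3])[F:4])c1ccc(C#N)cc1`, and it holds every atom of the two reactants, with no by-product drawn. It contains a three-membered ring. The members of that ring are C5, C9 and C8, and C8 has four bonds here, to F3, F4, C9 and C5. C9 has three neighbours in the product: C5, C8 and its hydrogen. C5 also has three: C9, C8 and the carbon with the two methyl groups.

By reaction energy is meant the difference between the separate, relaxed molecules of the two sides; electronic energies in the gas phase are used throughout; the two levels differ in how the energy is computed, not in the structures: the geometries are those of B3LYP-D3(BJ)/def2-SVP. This step's reaction energy is -54.8 kcal/mol at B3LYP/def2-SVP and -58.6 kcal/mol at B3LYP-D3(BJ)/def2-SVP; the shift is -3.8 kcal/mol. Over 239 counted steps of this class, the median shift is -4.7 kcal/mol and eight of ten fall between -7.8 kcal/mol and -3.3 kcal/mol; this step is among those counted and lies inside that span. On a further step of the class, the reaction energy at B3LYP-D3(BJ)/def2-SVP is estimated as the one at B3LYP/def2-SVP less 4.7 kcal/mol, with a margin of 3.1 kcal/mol, as far as that span reaches from the median; it is the shift's spread that the margin measures: how near either level comes to the true value is another matter. This step by the rule: -54.8 kcal/mol less 4.7 kcal/mol comes to -59.5 kcal/mol; the calculation at B3LYP-D3(BJ)/def2-SVP has -58.6 kcal/mol, a gap of 0.9 kcal/mol, inside the margin. With the geometries unchanged, a better level, ωB97M-V/def2-TZVP, gives this step a reaction energy of -51.0 kcal/mol.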